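I start from the drawing: `C[N-:2][N+:3]#[C:9]C(F)(F)F.C[Si](C)(C)C[C:1]#[CH:6]>>C[Si](C)(C)C[c:1]1[c:9](C(F)(F)F)[n:3][n:2](C)[cH:6]1`. The forecaster thought of the trifluoromethyl group on C9 straight away. It reasoned that this group should make the dipole electron-poor. The step drawn here, read from left to right, is a 1,3-dipolar cycloaddition of a nitrile imine to an alkyne. Partner A is `C[N-:2][N+:3]#[C:9]C(F)(F)F`, which bears N2, N3 and C9, and partner B is `[CH:6]#[C:1]C[Si](C)(C)C`, which bears C1 and C6.

I go through the structures. Partner A has a methyl group on N2 and a trifluoromethyl group on C9, with N3 between them. As drawn, N2 carries the negative charge and N3 the positive one. C9 and N3 share a triple bond. Partner B has a triple bond between C1 and C6. C6 carries one hydrogen, and C1 carries the silylmethyl group. Two bonds form, C9-C1 and N2-C6. The product is a ring of five atoms: N2, N3, C9, C1 and C6.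

Now I follow the forecast on. The forecaster judged nitrile imines to be among the more reactive dipoles toward alkynes. It expected the silylmethyl alkyne to be modestly electron-rich. So the orbital match should be reasonable, and the barrier should be low.

What about the two forming bonds? The forecaster reasoned that the carbon terminus should carry the larger frontier coefficient. It reasoned that C9 should be the softer, more nucleophilic end. C9-C1 should therefore be the shorter forming bond at the transition state, and N2-C6 should be the longer one. The forecaster expected the silylmethyl group to leave this ordering in place, since its silicon stands one atom removed from C1. The forecaster expected both forming bonds to be still long at the transition state. It expected little rehybridization at the alkyne carbons. With a low barrier and an exothermic ring closure, the transition state should be early.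

Now I turn to the calculation. I fix the convention before any energy. Energies are given in electronic energy with zero-point energy at ωB97M-V/def2-TZVP//B3LYP-D3(BJ)/def2-SVP in the gas phase and a barrier is counted from the complex of the two partners, unless something else is named.

How high is the climb? One figure starts from the separated molecules, and there the calculation gives a 3.3 kcal/mol barrier in electronic energy above the separated molecules at B3LYP-D3(BJ)/def2-SVP in the gas phase. The climb out of the complex comes to a 13.4 kcal/mol barrier in electronic energy with zero-point energy above the complex of the two partners at ωB97M-V/def2-TZVP//B3LYP-D3(BJ)/def2-SVP in the gas phase. The blind forecast of 13.0 kcal/mol for the barrier in electronic energy with zero-point energy above the complex of the two partners at ωB97M-V/def2-TZVP//B3LYP-D3(BJ)/def2-SVP in the gas phase lies 0.4 kcal/mol under the calculated value and counts as a hit.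

What does the climb cost each partner? The electronic distortion energy of partner B at B3LYP-D3(BJ)/def2-SVP in the gas phase, 6.0 kcal/mol, is smaller than that of partner A, 11.0 kcal/mol. Against that stands an electronic interaction energy of -13.8 kcal/mol between the two distorted partners at the transition state at B3LYP-D3(BJ)/def2-SVP in the gas phase. I check the frontier orbitals as well. The gap from the HOMO of partner B to the LUMO of partner A at B3LYP-D3(BJ)/def2-SVP, 5.3 eV, is smaller than the gap from the HOMO of partner A to the LUMO of partner B at B3LYP-D3(BJ)/def2-SVP, 8.1 eV. Where does the path end? The ring closes with a reaction energy of -106.4 kcal/mol in electronic energy with zero-point energy between the minima at the two ends of the path at ωB97M-V/def2-TZVP//B3LYP-D3(BJ)/def2-SVP in the gas phase.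

Now I go to the saddle point itself. I take the new carbon-carbon bond now. The optimised structure has C9-C1 measuring 2.36 Å at the transition state. The forecast of 2.27 Å for C9-C1 is 0.09 Å shorter than the calculated value and counts as a hit. The finished ring has C9-C1 measuring 1.42 Å at the product end of the path.

Next comes the new nitrogen-carbon bond. The saddle point shows N2-C6 measuring 2.42 Å at the transition state. The forecast of 2.55 Å for N2-C6 is 0.13 Å longer than the calculated value and counts as a hit. The finished ring has N2-C6 measuring 1.37 Å at the product end of the path.

Lengths are settled, and I need a second measure. By bond order is meant the Wiberg bond order in the IAO basis, by charge the IAO charge, at B3LYP-D3(BJ)/def2-SVP. How far have the bonds come? The new contacts stand at C9-C1 with a bond order of 0.21 at the transition state and N2-C6 with a bond order of 0.19. The partners' own bonds stand at N3-N2 with a bond order of 1.54, C9-N3 with a bond order of 2.01 and C1-C6 with a bond order of 2.61. C9-C1 has covered 17% of the way to its product bond order, and N2-C6 has covered 15% of the way to its product bond order. On average the two forming bonds stand at 16% of their change in bond order. Alongside these I note a synchronicity of 0.95 at the transition state.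

One question remains, the look of the path. The path has a single stage. As for the position of the saddle point, the blind forecast that the transition state would be early holds: this is an early transition state.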